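Start with the drawings: the first reaction is `C[c:12]1[c:3](N)[cH:10][nH][c:9]1C>>C[C:12]1=[C:3](N)[CH:10]2N[C:9]12C`, and the second reaction is `[H]/N=C(/N[CH3:2])[C:5]#[N:11]>>[H]/N=C1/N[CH2:2]/[C:5]1=[N:11]\[H]`. I read each arrow the way I read any scheme at group meeting: what goes in, what changes, what comes out.

The first reaction starts from `C[c:9]1[nH][cH:10][c:3](N)[c:12]1C`, a pyrrole: a five-membered ring of four carbons and one nitrogen, with a hydrogen on that nitrogen. Going round the ring from the nitrogen, C9 carries a methyl group, C12 carries another methyl group, C3 carries an amino group, and C10 carries one hydrogen and closes the ring back to the nitrogen. Nothing comes in from outside: one molecule, and no reagent on the arrow. Written with localised double bonds, the ring has one double bond between C3 and C10, another between C9 and C12, and a single bond from C3 to C12.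

C9 and C10 are the two carbons on either side of the ring nitrogen, and the new bond C9-C10 links them directly. C3-C10 drops to a single bond, C9-C12 drops to a single bond, and C3-C12 rises to a double bond. The two old double bonds are gone, and one new double bond stands where the single bond was. No bond breaks outright, no hydrogen changes its atom, and every group stays on the carbon that held it.

At the end the five-membered ring has disappeared. In its place stand two rings sharing the new bond: a four-membered carbon ring through C9, C12, C3 and C10, and a three-membered ring of C9, C10 and the nitrogen. C9 now has four neighbours: the nitrogen, C10, C12 and its methyl group. C10 has four as well: the nitrogen, C9, C3 and its hydrogen. At the start each of these two carbons had three. The nitrogen keeps its hydrogen and stays bonded to both C9 and C10. The amino group on C3 and the methyl group on C12 now sit at the two ends of the one double bond left in the product, `CC1=C(N)C2NC12C`. The product holds exactly the atoms of the reactant, rearranged.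

All barriers here stand at ωB97M-V/def2-TZVP on geometries from B3LYP-D3(BJ)/def2-SVP in the gas phase; each barrier is counted from the minimum at the reactant end of the path. Zero-point and thermal terms come from a frequency calculation at B3LYP-D3(BJ)/def2-SVP, at 298.15 K. From electronic energy to free energy, the first reaction's barrier in kcal/mol reads 93.9 (electronic energy), 91.3 (zero-point energy added), 91.2 (enthalpy), 91.2 (free energy, harmonic, 1 atm), 91.3 (free energy, low modes after Grimme, 1 M).

The second reaction opens with a chain and no ring at all, `[H]/N=C(\[C:5]#[N:11])N[CH3:2]`. One unlabelled carbon stands in the middle and carries three things: a double bond to a nitrogen with one hydrogen, a single bond to a nitrogen with one hydrogen and a methyl group, and a cyano group. The methyl carbon is C2, and H2 is one of its three hydrogens. The cyano group is C5 triple-bonded to N11, with C5 joined to the unlabelled carbon. Again one molecule goes in, with nothing else on the arrow.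

Four bonds change. C2-C5 forms, a new carbon-carbon bond between the methyl carbon and the cyano carbon. N11-H2 forms, C2-H2 breaks, and C5-N11 drops from a triple to a double bond. H2 travels from C2 to N11, and C2 and C5 become neighbours in the same step. At the transition state the reacting atoms C2, H2, N11 and C5 make up a ring of four atoms.

The drawn product, `[H]/[N:11]=[C:5]1\[CH2:2]N\C1=N\[H]`, has a ring as well. That ring holds four atoms: C2, C5, the unlabelled carbon and the nitrogen that carried the methyl group. C2 is now a methylene carbon with two hydrogens, bonded to that nitrogen and to C5. The ring nitrogen keeps its hydrogen, and the nitrogen doubly bonded to the unlabelled carbon keeps both its hydrogen and its double bond, now outside the ring. N11 sits on C5 through a double bond, also outside the ring, and carries H2. The cyano group is gone: the two neighbouring ring carbons each bear a double bond to a nitrogen with one hydrogen. Here too the product holds exactly the atoms of the reactant.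

From electronic energy to free energy, the second reaction's barrier in kcal/mol reads 98.9 (electronic energy), 94.4 (zero-point energy added), 94.1 (enthalpy), 95.2 (free energy, harmonic, 1 atm), 95.0 (free energy, low modes after Grimme, 1 M).

Every atom in both drawings is formally neutral. A move of the standard state from 1 atm to 1 M changes neither free-energy barrier: one species goes in and one saddle point comes out in each reaction. The low modes' treatment after Grimme moves the first reaction's barrier by about +0.2 and the second's by about -0.1 kcal/mol in the last step, apart from the standard state.

Back at the two drawings, both arrows turn one molecule into one isomer of it. Both make one new carbon-carbon bond, and both products hold a four-membered ring. The first reactant is already a ring and its product has two; the second reactant is a chain and its product has one. The first reactant has six carbons and two nitrogens; the second has three of each. In the first reaction double bonds shift inside the ring and every hydrogen stays put; in the second reaction a triple bond becomes a double bond and a hydrogen changes atoms. Count the bonds to hydrogen on the first reactant: ten, with six on its two methyl groups, two on the amino group, one on the ring nitrogen and one on C10. The second reactant has five: three on the methyl group and one on each of two nitrogens. Each product carries the same count as its reactant.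

Circle the atoms that change bonding partners on both drawings, and in the second reaction a hydrogen is among the atoms whose bonds form or break, in the first reaction none is; both start from one molecule and end as one; the two are paired because their electronic barriers lie within 5.0 kcal/mol, their heavy atoms within three, they share no molecule and are not of one class. The second reaction's barrier is the higher in both: by 5.0 kcal/mol in electronic energy and by 3.7 kcal/mol in free energy (low modes after Grimme, 1 M), a gap narrower by 1.3 kcal/mol. Zero-point energy changes the first reaction's barrier less the second's by +1.9, the step to enthalpy by +0.2, the step to free energy by -1.1 and the last step by +0.3 kcal/mol: +1.3 kcal/mol in all, from -5.0 kcal/mol in electronic energy to -3.7 kcal/mol in free energy (low modes after Grimme, 1 M); a plus raises the first reaction's barrier against the second's. Of the four steps zero-point energy moves the gap most; that step leads in 74 of every 100 pairs of this kind (a hydrogen at the changing bonds in one reaction alone; both from one molecule to one) drawn as this one is, computed alike, in which one step leads at all; what zero-point energy gives, the step to free energy takes back in part. With zero-point energy the second reaction's barrier changes by -4.5 and the first reaction's by -2.6 kcal/mol: the lower step, by 1.9 kcal/mol, is the second reaction's.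

In the second reaction C2-H2, the bond that breaks, is one of the bonds to hydrogen on the methyl group at the chain's single-bonded nitrogen. The first reaction has ten modes above 2,500 cm-1 in the reactant and ten at the saddle point; the second has five and four; in both the first count equals the number of bonds to hydrogen atoms; in the second reaction one bond to hydrogen breaks, C2-H2, and one such mode is missing at the saddle point; in the first reaction none breaks and none is missing. Sort the bonds to hydrogen apart from everything else, and of the two zero-point steps the modes above 2,500 cm-1 give -0.6 in the first reaction and -4.4 kcal/mol in the second, 3.8 kcal/mol apart, the lower in the second reaction; all other modes together give -2.0 in the first and -0.1 kcal/mol in the second. On the second reaction's drawing H2 moves from C2 to N11, and in this pair, as in 79 of 100 of its kind, the lower zero-point step is that of the reaction with a hydrogen among the atoms whose bonds form or break; here every pair of the kind is counted, whichever step leads, and only the two zero-point steps are compared. Stretches of bonds to hydrogen make up the modes above 2,500 cm-1; the second reaction's saddle point has one such stretch fewer than the reactant, that of the bond to hydrogen that breaks, and that stretch's zero-point energy comes off the barrier; all other modes together take back 1.9 kcal/mol of the 3.8 kcal/mol that the modes above 2,500 cm-1 put between the two zero-point steps.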